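One reactant, three channels, and I want the fork laid out before anything else. The reactant is `C/[CH:4]=[C:2](C)\[C:8](N)=[C:1](/N)O`. I read a chain of four carbon atoms: C4 is double-bonded to C2, C2 is single-bonded to C8, and C8 is double-bonded to C1. C1 carries an amino group and a hydroxyl group. C8 carries an amino group. C2 and C4 each carry a methyl group.

Channel 3 is `C/[CH:4]=[C:2](C)\[C:8](N)=[C:1](/N)O>>C[CH:4]1[C:1](N)(O)[C:8](N)=[C:2]1C`. Here C1-C4 forms. That joins the two outer carbons of the chain, so a ring of four atoms closes. In the drawn product C1-C8 drops to a single bond, C8-C2 rises to a double bond, and C2-C4 drops to a single bond. The product is a cyclobutene, `CC1=C(N)C(N)(O)C1C`.

Channel 2 is `C/[CH:4]=[C:2](C)\[C:8](N)=[C:1](/N)O>>C[C@H:4]1[C@@:1](N)(O)[C:8](N)=[C:2]1C`. I check the bonds one by one. They are those of channel 3. The product, `C[C:2]1=[C:8](N)[C@:1](N)(O)[C@@H:4]1C`, is drawn with defined stereocentres at C1 and C4, which the drawing of channel 3 leaves unmarked. The two channels make and break the same bonds, and the drawings do not tell whether their products differ. The reactant is achiral, so the ring-closing reaction gives both enantiomers, and the hand drawn cannot explain any gap between the numbers of the two channels.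

Channel 1 is `C/C=[C:2](C)\[C:8](=[C:1](/N)O)[NH2:7]>>C/C=[C:2](/C)[C:1](N)(O)[C-:8]=[NH2+:7]`. This is another kind of step. C1-C2 forms and C8-C2 breaks. The reacting atoms C1, C2 and C8 make a ring of three atoms at the saddle point. The alkenyl group stands on C8 in the reactant and on C1 in the product. The product, `C/C=[C:2](/C)[C:1](N)(O)[C-:8]=[NH2+:7]`, is drawn with a negative formal charge on C8 and a positive one on N7, and C1-C8 drops to a single bond while C8-N7 rises to a double bond.

What is open? How far have the bonds of the shift come at its saddle point? How is charge spread over the reacting carbons? How high is each barrier?

I need conventions for charges and bond orders: the charges are IAO charges and the bond orders are of Wiberg's kind, in the IAO basis, at B3LYP-D3(BJ)/def2-SVP on the data set's geometries. I take channel 1. On its two bonds, at the transition state of channel 1, C1-C2 and C8-C2 are about equally far along. On their share, the two forming and breaking bonds have made 53% of their change in bond order on average at the transition state of channel 1. The calculation also gives a synchronicity of 0.96 at the transition state of channel 1. The charges there come out as 0.34 e on C1 at the transition state of channel 1, 0.01 e on C2 and -0.22 e on C8.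

Now the two ring closures, at the two carbons that bond. The calculation gives 0.30 e on C1 at the transition state of channel 3 and -0.21 e on C4. For the other closure it gives 0.28 e on C1 at the transition state of channel 2 and -0.21 e on C4. On where the saddle points lie between the two sides, the transition state is central in all three channels.

Now I need energies, and the convention comes before them: the level is B3LYP-D3/TZVP in the gas phase and the energies are given in electronic energy, unless something else is named; a barrier is counted from the reactant as the data set optimised it on its own. The energies are the RGD1 data set's own, at B3LYP-D3/TZVP; the set assigned each saddle point to its reaction with a trained classifier and reports no path followed from any of them at a DFT level; bond orders and charges are ours, at B3LYP-D3(BJ)/def2-SVP on the data set's geometries.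

The barriers as the calculation gives them, in rising order of the barrier in electronic energy at B3LYP-D3/TZVP in the gas phase (above the reactant as the data set optimised it on its own): channel 3, 40.5 kcal/mol; channel 2, 41.7 kcal/mol; channel 1, 65.8 kcal/mol. For the shift set against the ring closure, the barrier in electronic energy at B3LYP-D3/TZVP in the gas phase (above the reactant as the data set optimised it on its own) of channel 3 lies 25.3 kcal/mol below that of channel 1.

Does the reaction energy go along with the barrier here? Among the three channels, in two of the three pairs that differ in both, the lower barrier in electronic energy at B3LYP-D3/TZVP in the gas phase goes with the lower reaction energy, in the other one with the higher: the two do not go one way together. The values themselves, in rising order of the reaction energy in electronic energy at B3LYP-D3/TZVP in the gas phase (between the molecules of the two sides, each as the data set optimised it on its own): channel 2, 8.7 kcal/mol; channel 3, 10.0 kcal/mol; channel 1, 37.2 kcal/mol.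

That leaves the two ring closures side by side. The calculation finds that the barrier in electronic energy at B3LYP-D3/TZVP in the gas phase (above the reactant as the data set optimised it on its own) of channel 3 lies 1.2 kcal/mol below that of channel 2. My verdict is this: channel 3 has a lower computed barrier than channel 2, of the channels that the data set holds from this reactant, but that does not establish a choice between products, since the drawings do not tell whether the products of these two channels differ.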